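Student: I see a four-atom chain turning into a four-membered ring here, but how do I follow what happens between the two drawings?

Tutor: Start with what the drawings themselves tell you. The reactant is `C/[N:9]=[C:8](N)/[C:2](N)=[CH:1]\C`, and the chain that matters runs C1, C2, C8, N9. C1 is the carbon at one end; it carries a methyl group and one hydrogen, and it is drawn with a double bond to C2. C2 bears an amino group and is joined by a single bond to C8. C8 bears a second amino group and is drawn with a double bond to N9, the nitrogen at the other end, which carries its own methyl group. Both inner atoms of the chain hold an amino group, then, and both outer atoms hold a methyl group.

Now look at the product, `C[N:9]1[C:8](N)=[C:2](N)[CH:1]1C`. The two chain ends are joined, so a ring of four atoms has closed. C1-N9 forms. C2-C1 drops to a single bond, C8-C2 rises to a double bond, and C8-N9 drops to a single bond. The amino groups now sit on the two carbons of the ring's double bond, and the methyl groups sit on the two neighbouring ring atoms. Four bonds change, and the reacting atoms at the transition state form that same ring of four atoms.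

That leaves the questions the drawings cannot settle. How high is the climb? Where on the way does the transition state lie? How close are C1 and N9 at the two ends of the stretch in which the bonds change?

To speak of energies and of bond orders we need two conventions. For the energies, what follows is electronic energy at B3LYP-D3(BJ)/def2-SVP in the gas phase wherever nothing else is named, with each barrier counted from the minimum at the reactant end of the path. For the bonds, the bond orders are of Wiberg's kind, in the IAO basis.

Begin near the reactant end and look at the gap between the two chain ends, the one bond that has to be made from nothing. The calculation finds that at 3% of the stretch of the path in which the bonds change the electronic energy at B3LYP-D3(BJ)/def2-SVP in the gas phase is 29.2 kcal/mol above the minimum at the reactant end of the path, with C1-N9 at 2.46 Å (bond order 0.11).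

Next, ask where the top is. According to the calculation, the transition state lies at 56% of the stretch of the path in which the bonds change. As for the course of the path, the path has a single stage.

How high is that top? The calculation gives a 51.8 kcal/mol barrier in electronic energy above the minimum at the reactant end of the path at B3LYP-D3(BJ)/def2-SVP in the gas phase. On the same geometries, a second calculation gives a 52.1 kcal/mol barrier in electronic energy above the minimum at the reactant end of the path at ωB97M-V/def2-TZVP//B3LYP-D3(BJ)/def2-SVP in the gas phase.

Finally, go past the top to the product end and look once again at the distance between the methyl-bearing carbon and the methyl-bearing nitrogen. The calculation finds that at 99% of the stretch of the path in which the bonds change the electronic energy at B3LYP-D3(BJ)/def2-SVP in the gas phase is 34.5 kcal/mol above the minimum at the reactant end of the path, with C1-N9 at 1.61 Å (bond order 0.89).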